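In the dipole `CC(=O)/[CH:3]=[N+:1](\C)[CH2-:5]`, C3 carries an acetyl group and is double-bonded to N1, N1 carries a methyl group and the positive charge, and C5 is a bare methylene end with the negative charge. In the alkene `C/[CH:2]=[CH:4]\CO`, C2 carries a methyl group, C4 carries a hydroxymethyl group, and the two groups are drawn cis. The dipole reacts at C3 and C5, the alkene at C2 and C4, and there are two ways to pair these atoms. In one pairing, drawn as `CC(=O)/[CH:3]=[N+:1](\C)[CH2-:5].C/[CH:2]=[CH:4]\CO>>CC(=O)[C@@H:3]1[N:1](C)[CH2:5][C@@H:2](C)[C@H:4]1CO`, C3-C4 and C5-C2 form, and the carbon with the acetyl group becomes bonded to the carbon with the hydroxymethyl group. In the other, drawn as `CC(=O)/[CH:3]=[N+:1](\C)[CH2-:5].C/[CH:2]=[CH:4]\CO>>CC(=O)[C@H:3]1[N:1](C)[CH2:5][C@H:4](CO)[C@@H:2]1C`, C3-C2 and C5-C4 form, and the carbon with the acetyl group becomes bonded to the carbon with the methyl group. Paths 3 and 4 belong to the first pairing, paths 1 and 2 to the second. Each pairing has two shapes of transition state: paths 3 and 1 are endo, paths 4 and 2 are exo, and in all four the acetyl carbonyl group is s-cis to the C3-N1 double bond. Path 4 leads to `CC(=O)[C@H]1[C@H](CO)[C@H](C)CN1C`, path 3 to `CC(=O)[C@H]1[C@@H](CO)[C@@H](C)CN1C`, path 2 to `CC(=O)[C@@H]1[C@@H](C)[C@@H](CO)CN1C` and path 1 to `CC(=O)[C@H]1[C@@H](C)[C@@H](CO)CN1C`, each a five-membered ring.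

The forecaster reasoned that contact between the hydroxyl group and the acetyl oxygen would separate the paths. The forecaster expected that path 3 would have the lowest barrier, with the hydroxyl group able to reach that oxygen. Path 4 should lose the contact, and the forecaster judged that it would still come second. Paths 1 and 2 would hold the hydroxymethyl group across the ring from the acetyl group. The forecaster thought that path 1 could keep a weaker contact over a longer range, and it reasoned that path 2 would have none. The forecaster expected that the barriers would rise in the order path 3, path 4, path 1, path 2.

Unless something else is named, barriers are counted from the separated molecules and given in electronic energy, in the gas phase, at ωB97M-V/def2-TZVP//B3LYP-D3(BJ)/def2-SVP. On the sequence of the four barriers, the blind forecast that the barriers would rise in the order path 3, path 4, path 1 and path 2 holds as far as the calculation tells them apart: in rising order of the barrier in electronic energy above the separated molecules at ωB97M-V/def2-TZVP//B3LYP-D3(BJ)/def2-SVP in the gas phase: path 3, 0.9 kcal/mol; path 2, 3.0 kcal/mol, and path 1, 3.5 kcal/mol, and path 4, 3.7 kcal/mol, about the same.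

The transition states themselves come next, and two bonds form on every path. The bond orders are of Wiberg's kind, in the IAO basis, at B3LYP-D3(BJ)/def2-SVP. On exo path 4, C3-C4 has covered 24% of the way to its product bond order at the transition state of path 4, and C5-C2 has covered 34% of the way to its product bond order. This structure has a synchronicity of 0.83 at the transition state of path 4. Turning to endo path 3, C3-C4 has covered 24% of the way to its product bond order at the transition state of path 3, and C5-C2 has covered 39% of the way to its product bond order. Its saddle point shows a synchronicity of 0.77 at the transition state of path 3. The second pairing begins with exo path 2, where C3-C2 has covered 25% of the way to its product bond order at the transition state of path 2, and C5-C4 has covered 34% of the way to its product bond order. The optimised structure here has a synchronicity of 0.84 at the transition state of path 2. On endo path 1, C3-C2 has covered 24% of the way to its product bond order at the transition state of path 1, and C5-C4 has covered 36% of the way to its product bond order. For this path the calculation returns a synchronicity of 0.81 at the transition state of path 1. Across the series, the transition state is early in all four paths.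

Setting path 3 beside path 2, path 3 is favoured over path 2, of the paths computed. In numbers, the barrier in electronic energy above the separated molecules at ωB97M-V/def2-TZVP//B3LYP-D3(BJ)/def2-SVP in the gas phase of path 3 lies 2.1 kcal/mol below that of path 2. The series as a whole spans a range of 2.8 kcal/mol between the lowest and the highest value of the barrier in electronic energy above the separated molecules at ωB97M-V/def2-TZVP//B3LYP-D3(BJ)/def2-SVP in the gas phase in the series.

Turning to the products, in rising order of the reaction energy in electronic energy between the separate, relaxed molecules of the two sides at ωB97M-V/def2-TZVP//B3LYP-D3(BJ)/def2-SVP in the gas phase: path 3, -64.5 kcal/mol, and path 2, -64.2 kcal/mol, and path 4, -64.1 kcal/mol, and path 1, -63.5 kcal/mol, about the same.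

Taken at the level of the geometries, path 3 has a -5.1 kcal/mol barrier in electronic energy above the separated molecules at B3LYP-D3(BJ)/def2-SVP in the gas phase on path 3. Path 4 comes to a -0.1 kcal/mol barrier in electronic energy above the separated molecules at B3LYP-D3(BJ)/def2-SVP in the gas phase on path 4. Path 2 shows a 0.1 kcal/mol barrier in electronic energy above the separated molecules at B3LYP-D3(BJ)/def2-SVP in the gas phase on path 2. Path 1 has a 0.2 kcal/mol barrier in electronic energy above the separated molecules at B3LYP-D3(BJ)/def2-SVP in the gas phase on path 1.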